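Notes to self: one ring, one step. Reactant end, every bond still as drawn: `C[C:5]1=[CH:9][CH2:2][S:7](=O)(=O)[CH2:4][CH:1]=[C:10]1C(F)F>>C/[C:5]([CH:9]=[CH2:2])=[C:10](\C(F)F)[CH:1]=[CH2:4].O=[S:7]=O`. As drawn, from left to right, this step is a cheletropic loss of sulfur dioxide from a 2,7-dihydrothiepine 1,1-dioxide to a hexa-1,3,5-triene whose middle double bond is cis along the chain. In the triene that forms, the chain runs cis through the middle double bond, so the two other groups on that bond, one of them a methyl group, stand cis to each other; whether the bond is labelled E or Z depends only on the priority ranks of its groups.

Now read the left side slowly. The reactant is a seven-membered ring. Going round it: S7, C2, C9, C5, C10, C1, C4, and back to S7. S7 carries two oxygens, each by a drawn double bond, and it has one carbon neighbour on each side, C2 and C4. Those two are methylene carbons. C9 and C1 each bear one hydrogen. C5 bears the methyl group and C10 the difluoromethyl group; C5 and C10 are neighbours in the ring, joined by a drawn single bond. The double bonds of the ring are C9-C5 and C10-C1.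

Then the right side. Two bonds break, C2-S7 and C4-S7, and S7 leaves with its two oxygens as sulfur dioxide. That opens the ring into a chain of six carbons, running from C2 through C9, C5, C10 and C1 to C4. In the drawing, C2-C9 rises to a double bond, C5-C10 rises to a double bond and C1-C4 rises to a double bond, while C9-C5 drops to a single bond and C10-C1 drops to a single bond. The methyl group stays on C5 and the difluoromethyl group on C10.

Conventions for the numbers from here on. Unless something else is named, barriers are counted from the minimum at the reactant end of the path and given in electronic energy, in the gas phase, at B3LYP-D3(BJ)/def2-SVP. The charges are IAO charges and the bond orders are of Wiberg's kind, in the IAO basis. Along the path the bonds change in one stage.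

Look at C2 and C4, the two carbons on S7. The point at 25% of the stretch of the path in which the bonds change has an electronic energy at B3LYP-D3(BJ)/def2-SVP in the gas phase of 16.9 kcal/mol above the minimum at the reactant end of the path, with 2.22 Å for C2-S7 (bond order 0.46), 2.00 Å for C4-S7 (0.59).

Where does the transition state lie? The transition state lies at 49% of the stretch of the path in which the bonds change.

And how high does it stand? The calculation puts the climb at a barrier of 23.5 kcal/mol above the minimum at the reactant end of the path, in electronic energy at B3LYP-D3(BJ)/def2-SVP in the gas phase. Right beside it stands a barrier of 40.3 kcal/mol above the minimum at the reactant end of the path, in electronic energy at ωB97M-V/def2-TZVP//B3LYP-D3(BJ)/def2-SVP in the gas phase.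

Is this transition state early or late by bond order? The two breaking bonds have made 68% of their change in bond order at the transition state, on average: by that measure (under 40% early, over 60% late) it is late; where it lies on the way, in per cent of the stretch, is another measure.

Back to S7 and its neighbours C2 and C4. The point at 50% of the stretch of the path in which the bonds change has an electronic energy at B3LYP-D3(BJ)/def2-SVP in the gas phase of 23.5 kcal/mol above the minimum at the reactant end of the path, with 2.52 Å for C2-S7 (bond order 0.18), 2.32 Å for C4-S7 (0.29).

The path goes on beyond the point at 50% of that stretch: the energy there is still 6.7 kcal/mol above the minimum at the product end of the path. The calculation gives a 16.8 kcal/mol reaction energy between the minima at the two ends of the path, in electronic energy at B3LYP-D3(BJ)/def2-SVP in the gas phase. B3LYP-D3(BJ)/def2-SVP puts this step's reaction energy too low: on the same geometries ωB97M-V/def2-TZVP gives +26.5 kcal/mol.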